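Start with the left-hand structure, `Fc1c(F)c(F)c(/[CH:4]=[CH:6]/[CH2:7][Si:3](F)(F)F)c(F)c1F`. C7 is a methylene end that carries Si3 with its three fluorines. C6 sits between C7 and C4, and C4 holds the pentafluorophenyl ring, with a double bond joining C4 and C6. On the right, `Fc1c(F)c(F)c([C@H:4]([CH:6]=[CH2:7])[Si:3](F)(F)F)c(F)c1F`, Si3 sits on C4, directly beside that ring, and C6 and C7 make up a vinyl group. Si3-C4 forms and Si3-C7 breaks. C6-C4 drops to a single bond, and C7-C6 rises to a double bond.

The step drawn here, read from left to right, is a 1,3-silyl shift of an allylsilane.

What does the structure look like with silicon bridging the two end carbons, and how far has each bond travelled? Bond orders are Wiberg bond orders in the IAO basis and charges are IAO charges, at B3LYP-D3(BJ)/def2-SVP. The saddle point has 2.20 Å for Si3-C4 and 2.21 Å for Si3-C7 at the transition state. For scale, the end structures have Si3-C7 at 1.85 Å at the reactant end of the path and Si3-C4 at 1.87 Å at the product end of the path. In the optimised saddle point we find Si3-C4 with a bond order of 0.32 at the transition state and Si3-C7 with a bond order of 0.31. Si3-C4 has covered 38% of the way to its product bond order, while Si3-C7 has covered 65% of the way to its product bond order. Si3-C7 is further along than Si3-C4 at the transition state. The three-carbon chain there has C7-C6 with a bond order of 1.32 at the transition state and C6-C4 with a bond order of 1.22. The two forming and breaking bonds have made 51% of their change in bond order on average, and the saddle point is central.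

What happens to the charge on the two end carbons as silicon travels? C4 goes from a charge of -0.16 e on C4 at the reactant end of the path to a charge of -0.31 e on C4 at the transition state. C7 goes from a charge of -0.58 e on C7 at the reactant end of the path to a charge of -0.43 e on C7 at the transition state.

As for the shape of the route, the path has a single stage. How high is the climb, and where does the step end? Barriers are counted from the minimum at the reactant end of the path; unless something else is named they are given in electronic energy, in the gas phase, at ωB97M-V/def2-TZVP//B3LYP-D3(BJ)/def2-SVP. The calculation gives a 46.1 kcal/mol barrier at ωB97M-V/def2-TZVP//B3LYP-D3(BJ)/def2-SVP in the gas phase, in electronic energy, above the minimum at the reactant end of the path. The computed end point of the step is a 5.0 kcal/mol reaction energy at ωB97M-V/def2-TZVP//B3LYP-D3(BJ)/def2-SVP in the gas phase, in electronic energy, between the minima at the two ends of the path.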